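`C[C:8](N)=[O:9].C[CH:4]1C[N:6]1O`

The ring we start from on the board holds four atoms, C8, O9, C4 and N6, the reacting atoms at the saddle point of this reaction: `C[C:8](N)=[O:9].C[CH:4]1C[N:6]1O>>C[C:8]1(N)[O:9][CH:4](C)C[N:6]1O`. Let us read the left side. C8 carries a methyl group and an amino group and is double-bonded to O9. The other molecule is a three-membered ring of C4, N6 and a methylene carbon; C4 bears a methyl group and N6 a hydroxyl group. Now the right side. N6-C8 and C4-O9 are new bonds, C4-N6 is lost, and C8-O9 drops to a single bond. The three-membered ring has opened, and a five-membered ring of C8, O9, C4, the methylene carbon and N6 stands in the product.

We take our structures from B3LYP-D3(BJ)/def2-SVP: the saddle point and the minima on both sides were optimised there, and each other level we look at is a single point on those geometries. How high is the barrier for this step? What does the dispersion term do to that number? And what comes out with a different functional and a different basis set?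

We begin with the level of the optimisation. The level is B3LYP-D3(BJ)/def2-SVP in the gas phase and the energies are given in electronic energy, unless something else is named; a barrier is counted from the separated molecules. The calculation assigns this step a 45.8 kcal/mol barrier in electronic energy above the separated molecules at B3LYP-D3(BJ)/def2-SVP in the gas phase. Next we take the dispersion term away, and on the same geometries the step comes to a 52.8 kcal/mol barrier in electronic energy above the separated molecules at B3LYP/def2-SVP//B3LYP-D3(BJ)/def2-SVP in the gas phase. At B3LYP-D3(BJ)/def2-SVP, in electronic energy, the D3(BJ) dispersion term lowers the barrier, counted from the separated molecules, by 7.0 kcal/mol. Now we change both functional and basis set. On those geometries the step then has a 55.4 kcal/mol barrier in electronic energy above the separated molecules at ωB97M-V/def2-TZVP//B3LYP-D3(BJ)/def2-SVP in the gas phase. Set against the level of the optimisation, going from B3LYP-D3(BJ)/def2-SVP to ωB97M-V/def2-TZVP//B3LYP-D3(BJ)/def2-SVP, in electronic energy in the gas phase, raises the barrier, counted from the separated molecules, by 9.6 kcal/mol.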